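`CCOC(=O)[C:7]#[N+:2][O-:6].CC[C:1]#[C:9]C`

Let us start with what sits on the atoms that will react. C7 carries an ester group and is joined by a triple bond to N2, which bears a formal plus charge and is bonded to O6, which bears a formal minus charge. On the other molecule, C1 carries an ethyl group and C9 carries a methyl group, and a triple bond joins these two carbons. Here is the whole step on the board: `CCOC(=O)[C:7]#[N+:2][O-:6].CC[C:1]#[C:9]C>>CCOC(=O)[c:7]1[n:2][o:6][c:1](CC)[c:9]1C`. The new bonds are C7-C9 and O6-C1. The drawn product holds a ring of five atoms: C7, N2, O6, C1 and C9. As drawn, from left to right, this step is a 1,3-dipolar cycloaddition of a nitrile oxide to an alkyne.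

Before we look at any energy, let us retell what a blind forecaster made of these structures. The forecaster reasoned that the ester group should lower the empty orbital of the dipole. That should make the dipole a good acceptor toward an alkyne with two alkyl groups. Against this, the alkyne should have to bend away from linearity at some cost. The forecaster weighed these two effects to reach a figure for the barrier. For the whole step, the forecaster reasoned that trading two triple bonds for two new sigma bonds in a ring should run downhill. It reasoned that the stability of the new ring should add to this.

Now we need a convention: unless something else is named, an energy here is an electronic energy at ωB97M-V/def2-TZVP on geometries from B3LYP-D3(BJ)/def2-SVP in the gas phase and a barrier is counted from the separated molecules. For the saddle point, the calculation gives a barrier of 15.2 kcal/mol above the separated molecules, in electronic energy at ωB97M-V/def2-TZVP//B3LYP-D3(BJ)/def2-SVP in the gas phase. The blind forecast of 14.0 kcal/mol for the barrier in electronic energy above the separated molecules at ωB97M-V/def2-TZVP//B3LYP-D3(BJ)/def2-SVP in the gas phase came out 1.2 kcal/mol too low, which counts as a hit.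

Let us walk through the kinds of energy, one at a time. With the vibrational zero point we have a barrier of 15.9 kcal/mol above the separated molecules, in electronic energy with zero-point energy at ωB97M-V/def2-TZVP//B3LYP-D3(BJ)/def2-SVP in the gas phase. For the enthalpy we write down a barrier of 15.4 kcal/mol above the separated molecules, in enthalpy at ωB97M-V/def2-TZVP//B3LYP-D3(BJ)/def2-SVP in the gas phase. The free energy of activation is the Gibbs energy of the transition state minus that of the starting point. In the harmonic treatment we reach a barrier of 30.1 kcal/mol above the separated molecules, in free energy (harmonic, 1 atm) at ωB97M-V/def2-TZVP//B3LYP-D3(BJ)/def2-SVP in the gas phase. Treating the low modes after Grimme, we arrive at a barrier of 29.9 kcal/mol above the separated molecules, in free energy (low modes after Grimme, 1 atm) at ωB97M-V/def2-TZVP//B3LYP-D3(BJ)/def2-SVP in the gas phase. Changing the standard state, the harmonic treatment shows a barrier of 28.2 kcal/mol above the separated molecules, in free energy (harmonic, 1 M) at ωB97M-V/def2-TZVP//B3LYP-D3(BJ)/def2-SVP in the gas phase. On that same standard state, Grimme's treatment gives a barrier of 28.1 kcal/mol above the separated molecules, in free energy (low modes after Grimme, 1 M) at ωB97M-V/def2-TZVP//B3LYP-D3(BJ)/def2-SVP in the gas phase.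

Where do we start the count? The two partners also form a complex at the reactant end of the path, and that minimum is a zero of its own. From there the calculation finds a barrier of 18.7 kcal/mol above the complex of the two partners, in electronic energy at ωB97M-V/def2-TZVP//B3LYP-D3(BJ)/def2-SVP in the gas phase. The same saddle point shows a barrier of 20.8 kcal/mol above the complex of the two partners, in free energy (low modes after Grimme, 1 M) at ωB97M-V/def2-TZVP//B3LYP-D3(BJ)/def2-SVP in the gas phase. Counted from the complex of the two partners the barrier in electronic energy at B3LYP-D3(BJ)/def2-SVP in the gas phase is 5.7 kcal/mol higher than counted from the separated molecules. One caution: in a basis of this size each partner borrows the other's basis functions once the two are close, which lowers the complex and the transition state by a few kcal/mol against the separated molecules (basis-set superposition).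

Finally, let us see where the step leads. The path ends with a reaction energy that comes to -82.1 kcal/mol between the minima at the two ends of the path, in electronic energy at ωB97M-V/def2-TZVP//B3LYP-D3(BJ)/def2-SVP in the gas phase. The geometry method gives a reaction energy that comes to -75.4 kcal/mol between the minima at the two ends of the path, in electronic energy at B3LYP-D3(BJ)/def2-SVP in the gas phase. The separate molecules show a reaction energy that comes to -87.6 kcal/mol between the separate, relaxed molecules of the two sides, in electronic energy at ωB97M-V/def2-TZVP//B3LYP-D3(BJ)/def2-SVP in the gas phase. The blind forecast of -68.0 kcal/mol for the reaction energy in electronic energy between the separate, relaxed molecules of the two sides at ωB97M-V/def2-TZVP//B3LYP-D3(BJ)/def2-SVP in the gas phase came out 19.6 kcal/mol too high.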